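Can you walk me through what happens in this reaction?

Gladly, and we start with the drawing alone: `FC(F)(F)[C@H:4]([CH:9]=[CH2:5])[C@H:2](c1ccccc1)[CH:8]=[CH2:3]>>FC(F)(F)/[CH:4]=[CH:9]/[CH2:5][CH2:3]/[CH:8]=[CH:2]\c1ccccc1`

On the left, C4 carries the trifluoromethyl group, a hydrogen and a vinyl group made of C9 and C5. Its neighbour C2 carries a phenyl group, a hydrogen and a second vinyl group, made of C8 and C3. C4 and C2 are bonded to each other, and each vinyl group has a methylene end, C5 in one and C3 in the other.

Now compare the right side of the drawing. C5-C3 forms, joining the two methylene ends, and C4-C2 breaks. C9-C4 rises to a double bond and C2-C8 rises to a double bond, while C5-C9 drops to a single bond and C8-C3 drops to a single bond. The trifluoromethyl group ends up on a double bond at C4, and the phenyl group on a double bond at C2.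

As drawn, from left to right, this step is a Cope rearrangement.

We now walk from the reactant end of the path to the product end, with the calculation as our guide. What follows is electronic energy at B3LYP-D3(BJ)/def2-SVP in the gas phase, with each barrier counted from the minimum at the reactant end of the path, wherever nothing else is named. Bond orders are Wiberg bond orders in the IAO basis.

Keep your eye on two pairs of atoms, C5 with C3 and C4 with C2. 1% into the stretch of the path in which the bonds change, the electronic energy at B3LYP-D3(BJ)/def2-SVP in the gas phase stands at 17.4 kcal/mol above the minimum at the reactant end of the path; C5-C3 is 2.84 Å long (bond order 0.02), C4-C2 is 1.71 Å long (0.86).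

Where on this stretch does the transition state lie? The transition state is reached at 50% of the stretch of the path in which the bonds change. And how far have the bond changes come there? Judged by how far the bond changes have come at the transition state, 48% on average (under 40% early, over 60% late), the transition state is central; the per cent of the stretch says where it lies on the way, which is another measure.

How high is that point? The calculation finds a barrier of 35.0 kcal/mol above the minimum at the reactant end of the path, in electronic energy at B3LYP-D3(BJ)/def2-SVP in the gas phase. Beside it stands a barrier of 44.9 kcal/mol above the minimum at the reactant end of the path, in electronic energy at ωB97M-V/def2-TZVP//B3LYP-D3(BJ)/def2-SVP in the gas phase. The reacting atoms at the transition state form a ring of six atoms, C2, C3, C4, C5, C8 and C9, and they lie roughly as in the boat form of cyclohexane.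

Do C5-C3 and C4-C2 change together or one after the other? Along the path C4-C2 changes before C5-C3. C4-C2 has made half of its change by 38% of the stretch of the path in which the bonds change, and C5-C3 has made half of its change by 63% of that stretch. The path has a single stage.

Turn now to C5-C3 and C4-C2 once more. 98% into the stretch of the path in which the bonds change, the electronic energy at B3LYP-D3(BJ)/def2-SVP in the gas phase stands at 11.5 kcal/mol above the minimum at the reactant end of the path; C5-C3 is 1.67 Å long (bond order 0.90), C4-C2 is 2.71 Å long (0.02). The path goes on beyond the point at 98% of that stretch: the energy there is still 16.1 kcal/mol above the minimum at the product end of the path. The step has a reaction energy of -4.6 kcal/mol between the minima at the two ends of the path, in electronic energy at B3LYP-D3(BJ)/def2-SVP in the gas phase.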